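`C[N+:6](C)(C)[N-:5][C:7](=[O:9])[CH2:4]c1ccccc1F`

In the reactant three methyl groups sit on N6, which carries a formal positive charge, and N6 is bonded to N5, which carries a formal negative charge; N5 is bonded in turn to the carbonyl carbon C7, whose other neighbours are O9 and the methylene carbon C4, and C4 bears a benzene ring with a fluorine on the ring carbon next to the point of attachment: `C[N+:6](C)(C)[N-:5][C:7](=[O:9])[CH2:4]c1ccccc1F>>C[N:6](C)C.Fc1ccccc1[CH2:4][N:5]=[C:7]=[O:9]`. The step drawn here, read from left to right, is a Curtius-type rearrangement of an N-acyl aminimide, the carbon group passing from the acyl carbon to nitrogen as the tertiary amine leaves. The reactant `C[N+:6](C)(C)[N-:5][C:7](=[O:9])[CH2:4]c1ccccc1F` is one molecule, neutral overall, with its two formal charges on adjacent atoms. N5 bears no hydrogen, and C4 bears two. The atoms C4, C7 and N5 make a chain in this molecule, with C4 at one end, N5 at the other and C7 in the middle. The product side holds two molecules. Two bonds break: N5-N6, which releases the amine `C[N:6](C)C`, and C4-C7, which detaches the methylene carbon from the carbonyl carbon. One bond forms, C4-N5, and it joins the two ends of that chain. C7-N5 rises to a double bond. In the new molecule `[O:9]=[C:7]=[N:5][CH2:4]c1ccccc1F`, N5 bears C4 and C7 and no formal charge, and C7 stands between N5 and O9 with a double bond to each, as an isocyanate group. N6 has lost its formal charge as well. The drawing fixes which bonds differ between the two ends of the step; it gives no sequence among them. Both barriers start from the reactant at its lowest located minimum; B3LYP-D3(BJ)/def2-SVP is the level of geometries, harmonic frequencies and energies alike; the gas is ideal, 1 atm, 298.15 K; in this class one molecule passes through the saddle point. To reach a free energy of activation the electronic barrier is corrected for zero-point energy, for thermal enthalpy and, through minus the temperature times its change, for entropy. The electronic barrier of this step, 31.2 kcal/mol, becomes 25.9 kcal/mol in free energy: the correction amounts to -5.3 kcal/mol. Counted over 33 of the class's steps, the correction has a median of -5.8 kcal/mol; the middle four fifths reach from -6.1 kcal/mol to -5.3 kcal/mol; the step told here lies at the upper end of that range. Take 5.8 kcal/mol off a further step's electronic barrier to estimate its barrier in free energy; of the class's counted steps at least four in five lay within the margin, 0.5 kcal/mol. 31.2 kcal/mol less 5.8 kcal/mol leaves 25.4 kcal/mol; computed: 25.9 kcal/mol; the gap, 0.5 kcal/mol, lies inside the margin.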